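`F[C:8](=[CH2:2])[CH:9]=[O:4].C1[CH:6]=[CH:7]1`

Which atoms make up the ring in which the bonds change? At the saddle point they are six reacting atoms, C2, C8, C9, O4, C7 and C6, in the reaction `F[C:8](=[CH2:2])[CH:9]=[O:4].C1[CH:6]=[CH:7]1>>F[C:8]1=[CH:9][O:4][C@@H:7]2C[C@@H:6]2[CH2:2]1`.

As drawn, from left to right, this step is a hetero-Diels-Alder reaction of a heterodiene with an alkene.

What are the two molecules? The first, `[CH2:2]=[C:8](F)[CH:9]=[O:4]`, is an aldehyde: C9 bears a hydrogen and a double bond to O4, and C8 bears the fluorine and a double bond to the methylene end C2. The second, `[CH:7]1=[CH:6]C1`, is cyclopropene: its double bond is C6-C7, each of these two carbons bears one hydrogen, and a methylene group closes the three-membered ring.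

Which bonds change? C2-C6 forms and O4-C7 forms. C2-C8, C9-O4 and C6-C7 each drop to a single bond, and C8-C9 rises to a double bond.

What is new in the product, `F[C:8]1=[CH:9][O:4][C@@H:7]2C[C@@H:6]2[CH2:2]1`? A six-membered ring holding one oxygen shares C6-C7 with the three-membered ring; C6 now bears C2, and C7 bears O4.

One level throughout, B3LYP-D3(BJ)/def2-SVP, geometries and harmonic frequencies included; 298.15 K, ideal gases at 1 atm each; in this class two molecules meet at the saddle point; each barrier is taken from the separated molecules. The path computed for this step runs through the exo saddle point, though the endo one is lower in energy.

Three terms lead from the electronic barrier to the free energy of activation: zero-point energy, thermal enthalpy, and minus the temperature times the entropy, each as a change.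

The electronic barrier of this step, 10.1 kcal/mol, becomes 23.8 kcal/mol in free energy: the correction amounts to +13.7 kcal/mol.

+13.1 kcal/mol is the entropy term by itself: where two molecules moved and turned freely, one unit does so at the saddle point, and the rest has become vibration.

153 of this class's steps give a median correction of +14.6 kcal/mol; their middle four fifths span +13.8 kcal/mol to +15.5 kcal/mol; the step told here lies under that range.

A margin of 0.9 kcal/mol around the electronic barrier plus 14.6 kcal/mol took in at least four in five of these steps: keep it for a further step.

10.1 kcal/mol plus 14.6 kcal/mol makes 24.7 kcal/mol; computed: 23.8 kcal/mol; the gap, 0.9 kcal/mol, lies inside the margin; the margin is the longer of that range's two sides from the median, so a step beyond the end nearer the median can still lie inside it. With the geometries unchanged, a better level, ωB97M-V/def2-TZVP, gives this step an electronic barrier of 17.1 kcal/mol.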